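In the drawing `C[n:2]1[n:8][c:3](-c2ccc(Cl)cc2)[o:7][c:9]1=O>>C[N-:2][N+:8]#[C:3]c1ccc(Cl)cc1.O=[C:9]=[O:7]`, a methyl group sits on N2, a para-chlorophenyl group sits on C3, and C9 bears a carbonyl oxygen outside the ring. N8 stands next to both N2 and C3, joined to N2 by a single bond and to C3 by a double bond, and it carries no group of its own. O7 links C3 to C9, which closes a five-membered ring of N2, N8, C3, O7 and C9 in this neutral reactant. The drawing shows this one molecule parting into two. C3-O7 breaks and N2-C9 breaks, which opens the ring at two places and sets C9 free with both of its oxygens as carbon dioxide. In that molecule C9-O7 rises to a double bond. The other product is an open chain in which a triple bond joins C3 to N8, N8 bears a formal positive charge and N2 bears a formal negative charge, the two charges standing on adjacent nitrogens.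

For this reaction's class there is a card (a summary in numbers, counted over reactions of one class), made from 47 reactions that we computed ourselves; as drawn, each is a loss of carbon dioxide from a 1,3,4-oxadiazol-2(3H)-one to a nitrile imine; all of them start from a 3-methyl-1,3,4-oxadiazol-2-one with an aryl or hetaryl group at position 5, a 3-ethyl-1,3,4-oxadiazol-2-one with an aryl or hetaryl group at position 5, or a 5-methyl-1,3,4-oxadiazol-2-one with an aryl or hetaryl group on nitrogen 3. The level is ωB97M-V/def2-TZVP//B3LYP-D3(BJ)/def2-SVP in the gas phase, the energies are electronic, and a barrier counts from the minimum at the reactant end of the path. On the card the middle eight tenths of the barriers run from 58.5 kcal/mol to 62.3 kcal/mol, around a median of 60.2 kcal/mol. On its own members, one left out at a time, the card's estimate errs by 1.3 kcal/mol on the mean and stays within two kcal/mol for 79% of them. Left out in its turn, this reaction is given 60.1 kcal/mol. The calculation on this reaction itself puts the barrier at 61.2 kcal/mol. Among the card's barriers this one lies inside the span that holds eight of ten. The estimate is 1.1 kcal/mol too low; this miss is about as large as the card's mean error, 1.3 kcal/mol. At the saddle point, in eight of ten of the card's reactions C3-O7 measures between 2.28 Å and 2.48 Å; the card's estimate is 2.46 Å, the calculated length 2.48 Å; in eight of ten of the card's reactions N2-C9 measures between 1.66 Å and 1.77 Å; the card's estimate is 1.68 Å, the calculated length 1.67 Å.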